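`Fc1cccc(-c2ccc[n:7][c:3]2[N:1]=[N+:6]=[N-:8])c1`

I start with the drawing. C3 sits in a pyridine ring and carries the azide chain N1, N6, N8. One ring neighbour of C3 is N7. The other is a carbon that bears the fluorophenyl group. I write the step down: `Fc1cccc(-c2ccc[n:7][c:3]2[N:1]=[N+:6]=[N-:8])c1>>Fc1cccc(-c2ccc[n:7]3[n:8][n:6][n:1][c:3]23)c1`. The new bond is N7-N8. The product has a five-membered ring fused to the six-membered one. The step drawn here, read from left to right, is an azide-tetrazole ring closure.

What height should I look for? The forecaster reasoned that the nearly linear azide must bend and bring N8 toward N7. It assumed the lowest reactant minimum to be the other rotamer. It thought that turning the azide would add to the barrier. It reasoned that the fluorophenyl group would leave the approach open and would raise the barrier slightly. The forecaster argued that the new tetrazole ring should favour the product. It reasoned that the stabilised azide and the lost lone pair on N7 should keep the two sides close. It expected a downhill reaction.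

I need a number now. What follows is electronic energy at ωB97M-V/def2-TZVP on geometries from B3LYP-D3(BJ)/def2-SVP in the gas phase wherever nothing else is named, with each barrier counted from the reactant at its lowest located minimum. The calculation gives a barrier of 19.8 kcal/mol in electronic energy above the reactant at its lowest located minimum at ωB97M-V/def2-TZVP//B3LYP-D3(BJ)/def2-SVP in the gas phase. On the height of the climb, the blind forecast of 25.0 kcal/mol for the barrier in electronic energy above the reactant at its lowest located minimum at ωB97M-V/def2-TZVP//B3LYP-D3(BJ)/def2-SVP in the gas phase lies 5.2 kcal/mol over the calculated value.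

Now I walk through the kinds of energy. With zero-point energy I have a barrier of 19.3 kcal/mol in electronic energy with zero-point energy above the reactant at its lowest located minimum at ωB97M-V/def2-TZVP//B3LYP-D3(BJ)/def2-SVP in the gas phase. Enthalpy is my next stop, and there I note a barrier of 18.7 kcal/mol in enthalpy above the reactant at its lowest located minimum at ωB97M-V/def2-TZVP//B3LYP-D3(BJ)/def2-SVP in the gas phase. For free energy I write down a barrier of 20.2 kcal/mol in free energy (harmonic, 1 atm) above the reactant at its lowest located minimum at ωB97M-V/def2-TZVP//B3LYP-D3(BJ)/def2-SVP in the gas phase. The treatment of low modes after Grimme gives each vibration an entropy between that of a harmonic oscillator and that of a free rotor, closer to the rotor the softer the vibration, and it leaves zero-point energy and enthalpy harmonic. That treatment gives a barrier of 19.9 kcal/mol in free energy (low modes after Grimme, 1 atm) above the reactant at its lowest located minimum at ωB97M-V/def2-TZVP//B3LYP-D3(BJ)/def2-SVP in the gas phase. I change the standard state and note a barrier of 20.2 kcal/mol in free energy (harmonic, 1 M) above the reactant at its lowest located minimum at ωB97M-V/def2-TZVP//B3LYP-D3(BJ)/def2-SVP in the gas phase. With the low modes treated as before, I have a barrier of 19.9 kcal/mol in free energy (low modes after Grimme, 1 M) above the reactant at its lowest located minimum at ωB97M-V/def2-TZVP//B3LYP-D3(BJ)/def2-SVP in the gas phase.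

Next I keep the geometries and swap the method. The barrier in electronic energy above the reactant at its lowest located minimum in the gas phase, always with the saddle point and the minima on both sides as optimised at B3LYP-D3(BJ)/def2-SVP, comes to 19.5 kcal/mol at B3LYP-D3(BJ)/def2-SVP, 17.6 kcal/mol at B3LYP/6-31G(d), 21.2 kcal/mol at ωB97X-D/def2-SVP, 21.4 kcal/mol at ωB97X-D/def2-TZVP and 19.8 kcal/mol at ωB97M-V/def2-TZVP. I take the shifts one by one. In electronic energy in the gas phase, the change from B3LYP-D3(BJ)/def2-SVP to B3LYP/6-31G(d)//B3LYP-D3(BJ)/def2-SVP lowers the barrier, counted from the reactant at its lowest located minimum, by 1.9 kcal/mol. Next, in electronic energy in the gas phase, the change from B3LYP-D3(BJ)/def2-SVP to ωB97X-D/def2-SVP//B3LYP-D3(BJ)/def2-SVP raises the barrier, counted from the reactant at its lowest located minimum, by 1.6 kcal/mol. Then, in electronic energy in the gas phase, the change from B3LYP-D3(BJ)/def2-SVP to ωB97X-D/def2-TZVP//B3LYP-D3(BJ)/def2-SVP raises the barrier, counted from the reactant at its lowest located minimum, by 1.9 kcal/mol.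

I finish where the step leads. The closure has a reaction energy in electronic energy between the minima at the two ends of the path at ωB97M-V/def2-TZVP//B3LYP-D3(BJ)/def2-SVP in the gas phase that comes to -6.0 kcal/mol. The geometry's own method has a reaction energy in electronic energy between the minima at the two ends of the path at B3LYP-D3(BJ)/def2-SVP in the gas phase that comes to -1.3 kcal/mol. The separate molecules show a reaction energy in electronic energy between the separate, relaxed molecules of the two sides at ωB97M-V/def2-TZVP//B3LYP-D3(BJ)/def2-SVP in the gas phase that comes to -5.7 kcal/mol. The blind forecast of -3.0 kcal/mol for the reaction energy in electronic energy between the separate, relaxed molecules of the two sides at ωB97M-V/def2-TZVP//B3LYP-D3(BJ)/def2-SVP in the gas phase lies 2.7 kcal/mol over the calculated value.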